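`Clc1cccc(/[CH:4]=[CH:3]/[CH2:9][O:1][CH:2]=[CH2:8])c1`

C8-C4 forms and O1-C9 breaks: a new carbon-carbon bond joins the alkene end C8 to the benzylic carbon C4, and a carbon-oxygen bond is lost at the ether oxygen. In the same step C2-O1 rises to a double bond, C9-C3 rises to a double bond, C8-C2 drops to a single bond and C3-C4 drops to a single bond. The whole reaction, with its labels, is `Clc1cccc(/[CH:4]=[CH:3]/[CH2:9][O:1][CH:2]=[CH2:8])c1>>Clc1cccc([C@@H:4]([CH2:8][CH:2]=[O:1])[CH:3]=[CH2:9])c1`.

The starting material is `C=COC/C=C/c1cccc(Cl)c1`, an ether with one oxygen and two alkenes; labelled, it is `Clc1cccc(/[CH:4]=[CH:3]/[CH2:9][O:1][CH:2]=[CH2:8])c1`. On one side of O1 sits C2, which carries one hydrogen and is double-bonded to the methylene end C8. On the other side sits the methylene carbon C9, joined to C3, and C3 is double-bonded to C4. C4 carries one hydrogen and the benzene ring, and the ring on C4 and the chain on C3 are drawn on opposite sides of that double bond. The ring holds a chlorine, with one ring carbon between the carbon bearing the chlorine and the carbon attached to C4. Read along the chain, C4, C3, C9, O1, C2 and C8 make a row of six atoms, and the new bond joins the two ends of that row. At the transition state these reacting atoms form a ring of six atoms, in a boat shape.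

The product is `C=C[C@H](CC=O)c1cccc(Cl)c1`, labelled `Clc1cccc([C@@H:4]([CH2:8][CH:2]=[O:1])[CH:3]=[CH2:9])c1`. O1 is now the oxygen of an aldehyde at C2, and C2 keeps its hydrogen and is attached to the methylene carbon C8. C8 leads on to C4, which keeps its hydrogen and the benzene ring and is also attached to C3. C4 therefore bears four different groups and is a stereocentre, drawn as one configuration. C3 is double-bonded to C9, now a methylene end. The five carbons C2, C8, C4, C3 and C9 make a chain with the aldehyde at one end, the alkene at the other and the chlorinated ring on the middle carbon, C4. The chlorine stays on the same ring carbon, and no atom is gained or lost.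

As drawn, this reaction is a Claisen-type [3,3]-sigmatropic rearrangement of an allyl vinyl or allyl aryl ether, sulfide or amine; a card of that class is counted over 54 such reactions that we have computed ourselves, each with a path that joins its two ends; all of them are computed here along the path that passes through a boat-shaped saddle point, start from a 6-substituted allyl vinyl ether, and vary in the (E) group on the end carbon of the allyl part. The level is ωB97M-V/def2-TZVP//B3LYP-D3(BJ)/def2-SVP in the gas phase, the energies are electronic, and a barrier counts from the minimum at the reactant end of the path. The card's median barrier is 37.1 kcal/mol, and eight of ten of its barriers lie between 35.6 kcal/mol and 38.0 kcal/mol. How far such an estimate carries, the members show: left out in turn and given the median of the others, they are missed by 0.7 kcal/mol on the mean; for 93% of them the estimate lies within two kcal/mol. Left out in its turn, this reaction is given 37.1 kcal/mol. The barrier from the calculation itself is 37.1 kcal/mol. That lies inside the span of the card's middle eight tenths. The estimate came out exactly right, to the tenth; the card's mean error is 0.7 kcal/mol. At the saddle point, for C8-C4 the card's middle eight tenths run from 2.40 Å to 2.48 Å, the card's estimate is 2.45 Å, the calculated length 2.46 Å; for O1-C9 the card's middle eight tenths run from 1.98 Å to 2.08 Å, the card's estimate is 2.03 Å, the calculated length 2.05 Å. By how far its bonds have changed, this is a central transition state.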